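On seeing the two structures, the forecaster thought of a ring closure in which both new carbon-carbon bonds are made in a single event. The drawing is quickly read. Partner A is `[CH:3]#[N+:5][CH2-:2]`, which bears C2, C3 and N5, and partner B is `[CH2:4]=[C:8](C)[N+](=O)[O-]`, which bears C4 and C8. In partner A the three reacting atoms stand in a row, with N5 in the middle, the formally negative methylene C2 on one side and C3 on the other. In partner B, C4 is the plain methylene end of the double bond, and C8 carries both the methyl group and the nitro group. The product `C[C@:8]1([N+](=O)[O-])[CH:3]=[N:5][CH2:2][CH2:4]1` is a five-membered ring. To get there, C2-C4 forms and C3-C8 forms, and C8 ends up with four different neighbours.

The forecaster reasoned that the filled orbital of the three-atom partner should lie high and sit mainly on its negatively charged end, but was probably mistaken about the end, since the usual picture of this nitrile ylide puts the larger lobe on C3. It reasoned that the nitro group would pull the empty orbital of the alkene down, and that the biggest lobe of that orbital should lie on the unsubstituted methylene carbon. The bond between the two methylene carbons was therefore expected to be the shorter one at the saddle point. The bond to the carbon with the nitro group was expected to be clearly longer there, and the forecaster argued that the nitro group would steady the negative charge gathering on that carbon. On the energy, the forecaster argued that two such reactive partners in a strongly exothermic ring closure should meet a very small electronic barrier. It thought that the free energy barrier would come mostly from the cost of bringing two free molecules into one. With both new bonds still long and both partners only slightly bent, the saddle point was expected to lie early on the way to the ring.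

Now to the optimised saddle point, beginning with its geometry. The carbon that carries the nitro group comes up to partner A with a C3-C8 distance of 2.48 Å at the transition state. The forecast of 2.62 Å for C3-C8 was 0.14 Å too long, which counts as a hit. At the methylene end of the alkene the structure has a C2-C4 distance of 2.38 Å. For this second contact, the forecast of 2.15 Å for C2-C4 was 0.23 Å too short. For scale, the finished ring shows a C3-C8 distance of 1.53 Å at the product end of the path and a C2-C4 distance of 1.55 Å.

Lengths are one way of asking how much bonding is there; bond orders are another. A word on terms: by bond order is meant the Wiberg bond order in the IAO basis, by charge the IAO charge, at B3LYP-D3(BJ)/def2-SVP. Counted this way, C3-C8 has covered 19% of the way to its product bond order at the transition state, and C2-C4 has covered 27% of the way to its product bond order. The old bonds can be asked the same thing: the alkene bond has a bond order of 1.61 for C8-C4, and the bond from nitrogen to the methylene carbon of partner A has a bond order of 1.45 for N5-C2. As to electrons passed across the gap, partner A has given up 0.17 e of charge at the transition state. Where on the path does all this place the saddle point? The blind forecast that the transition state would be early holds: the saddle point is early.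

What remains is the height of the climb. The convention comes in one sentence: barriers are counted from the separated molecules; unless something else is named they are given in free energy (harmonic, 1 M), in the gas phase, at ωB97M-V/def2-TZVP//B3LYP-D3(BJ)/def2-SVP. The cost of bending the two molecules into shape and what they get back from each other can be set side by side, and the 9.9 kcal/mol of electronic energy to distort partner A, the 4.9 kcal/mol of electronic energy to distort partner B and the electronic interaction energy of -15.5 kcal/mol between them add up to the barrier of -0.7 kcal/mol in electronic energy above the separated molecules at B3LYP-D3(BJ)/def2-SVP in the gas phase. The ring closure itself has a reaction energy in free energy (harmonic, 1 M) between the separate, relaxed molecules of the two sides at ωB97M-V/def2-TZVP//B3LYP-D3(BJ)/def2-SVP in the gas phase that comes to -58.9 kcal/mol. For the step from two free molecules to the saddle point, the calculation finds a 13.9 kcal/mol barrier in free energy (harmonic, 1 M) above the separated molecules at ωB97M-V/def2-TZVP//B3LYP-D3(BJ)/def2-SVP in the gas phase. The blind forecast of 8.0 kcal/mol for the barrier in free energy (harmonic, 1 M) above the separated molecules at ωB97M-V/def2-TZVP//B3LYP-D3(BJ)/def2-SVP in the gas phase was 5.9 kcal/mol too low.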